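`Cl[C:7]#[N+:5][O-:2].C[C:3](C)=[CH:1]C=O>>C[C:3]1(C)[C:7](Cl)=[N:5][O:2][C@H:1]1C=O`

`Cl[C:7]#[N+:5][O-:2].C[C:3](C)=[CH:1]Cl>>C[C:3]1(C)[C:7](Cl)=[N:5][O:2][C@H:1]1Cl`

The pair shown is made of two reactions of a single class: from left to right as drawn, a 1,3-dipolar cycloaddition of a nitrile oxide to an alkene each time.

The formyl member and the chloro member have one and the same nitrile oxide on the left-hand side, a chain of C7, N5 and O2 with chlorine on C7, a positive formal charge on N5 and a negative formal charge on O2. Its partner in each case is an alkene with a double bond between C3 and C1 and two methyl groups on C3. The right-hand side of each reaction is a single molecule, built on a five-membered ring of C1, C3, C7, N5 and O2, and it carries no formal charges. Two bonds stand on the right-hand side that the left-hand side lacks: C7-C3 and O2-C1 are new. C7-N5, a triple bond on the left, is a double bond on the right, and C3-C1 drops to a single bond. No two atoms bonded on the left-hand side are parted on the right-hand side. The one group that differs is the substituent on C1: a formyl group in the formyl member, a chlorine atom in the chloro member. On both sides it stands directly on an atom whose bonds change. C1 is an alkene carbon on the left-hand side and, on the right-hand side, the ring carbon bonded to O2 and C3.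

Reactants and products keep the structures optimised at B3LYP-D3(BJ)/def2-SVP, at whichever level their energy is computed; the reaction energies compared are electronic ones, for the gas phase; for both members the reaction energy is taken between the separate, relaxed molecules of the two sides, right-hand side less left-hand side; which member has the lower, that is the more negative, reaction energy is said only for differences above 1.0 kcal/mol. For the reaction energy at M06-2X/def2-TZVP the calculation returns -52.4 kcal/mol for the formyl member and -56.4 kcal/mol for the chloro member: a difference of 4.0 kcal/mol, and the chloro member lies lower. Taken at ωB97M-V/def2-TZVP, the reaction energy is -56.4 kcal/mol in the formyl member's case and -61.0 kcal/mol in the chloro member's; the difference comes to 4.6 kcal/mol, and the lower value belongs to the chloro member. The difference, the chloro member's reaction energy less the formyl member's, is what a formal exchange would cost or give: the chloro member's reaction forwards together with the formyl member's backwards. The shifts from M06-2X/def2-TZVP to ωB97M-V/def2-TZVP are -4.0 kcal/mol (the formyl member) and -4.6 kcal/mol (the chloro member); that takes the difference from -4.0 kcal/mol to -4.6 kcal/mol: a change of 0.6 kcal/mol. Within the class (865 counted pairs from 961 reactions), the median sizes are 4.3 kcal/mol for the shift of a reaction energy and 0.3 kcal/mol for the change of a difference; in eight pairs out of ten the change stays at 0.7 kcal/mol or less; ranking is possible at M06-2X/def2-TZVP for 595 pairs: at ωB97M-V/def2-TZVP the ranking comes out the same in 561, opposite in none, too close to call in 34; that count includes this pair. Given a further pair from this class, carry the difference at M06-2X/def2-TZVP over unchanged; eight times out of ten the difference at ωB97M-V/def2-TZVP lies within 0.7 kcal/mol of that; of the 595 ranked pairs the ranking survives in 561; single reaction energies are shifted at least twice as much, 4.3 kcal/mol against 0.3 kcal/mol in the median; whether either level is right in itself, these counts do not say. This pair: a change of 0.6 kcal/mol in the difference, within the 0.7 kcal/mol that covers eight pairs in ten; and the chloro member keeps the lower reaction energy from M06-2X/def2-TZVP to ωB97M-V/def2-TZVP.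

How often such an estimate holds was counted on some computed cases of the class; for further cases it may hold less often.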